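Let us start with what stands on the board. In `FC(F)(F)[C@@H:8]([O:1][CH:6]=[CH2:9])[CH:4]=[CH2:3]` the oxygen O1 links two arms: a vinyl group, C6 and C9, and an allyl group, C8, C4 and C3. The trifluoromethyl group sits on C8, the very carbon that carries O1. Going to `FC(F)(F)/[CH:8]=[CH:4]\[CH2:3][CH2:9][CH:6]=[O:1]`, the new bond C9-C3 forms and O1-C8 breaks. C6-O1 rises to a double bond and C8-C4 rises to a double bond, while C9-C6 drops to a single bond and C4-C3 drops to a single bond. The six reacting atoms close a ring in the transition state, and its shape is a chair.

What would one guess from the drawing alone? The forecaster reasoned that the carbon-oxygen bond would loosen ahead of the new carbon-carbon bond, and that C8 would take on some positive character. It reasoned that the trifluoromethyl group on that carbon should make this costly, so the barrier should lie above that of an ether lacking the group. For the reaction energy, the forecaster argued that trading the ether for a carbonyl group should release energy. It expected the cis alkene to trim that release slightly.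

Now we need a convention: unless something else is named, an energy here is an electronic energy at M06-2X/def2-TZVP on geometries from B3LYP-D3(BJ)/def2-SVP in the gas phase, and a barrier is counted from the reactant at its lowest located minimum. At this level we get a barrier of 33.1 kcal/mol. The forecast of 31.0 kcal/mol for the barrier came out 2.1 kcal/mol too low. For the two sides of the step, the blind forecast of -16.0 kcal/mol for the reaction energy between the separate, relaxed molecules of the two sides at M06-2X/def2-TZVP came out 1.7 kcal/mol too high, which counts as a hit.

So which number do we call the barrier? Zero-point energy is the vibrational energy that a molecule keeps even in its ground state. At this level, going from electronic energy to electronic energy with zero-point energy moves the barrier by 0.7 kcal/mol, which counts as about the same. Enthalpy adds the thermal energy of translation, rotation and vibration. Here the calculation says that going from electronic energy to enthalpy lowers the barrier by 1.4 kcal/mol. Free energy brings in the entropy term as well, with every vibration treated as a harmonic oscillator. That gives a barrier of 34.1 kcal/mol in free energy (harmonic, 1 atm) above the reactant at its lowest located minimum at M06-2X/def2-TZVP//B3LYP-D3(BJ)/def2-SVP in the gas phase. After Grimme, the entropy of each vibration is a blend of a harmonic oscillator's and a free rotor's, and the softer the vibration, the more of the rotor goes into it. With this treatment we obtain a barrier of 33.5 kcal/mol in free energy (low modes after Grimme, 1 atm) above the reactant at its lowest located minimum at M06-2X/def2-TZVP//B3LYP-D3(BJ)/def2-SVP in the gas phase.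

The second choice is the starting point. The path itself ends in a minimum of its own, and counting from there the calculation gives a barrier of 31.4 kcal/mol in electronic energy above the minimum at the reactant end of the path at M06-2X/def2-TZVP//B3LYP-D3(BJ)/def2-SVP in the gas phase.

The third choice is the level of theory, on one and the same geometry: the same saddle point gives a barrier in electronic energy above the reactant at its lowest located minimum of 26.6 kcal/mol at B3LYP-D3(BJ)/def2-SVP, 28.8 kcal/mol at PBE0-D3(BJ)/def2-SVP, 32.9 kcal/mol at ωB97M-V/def2-SVP, 33.1 kcal/mol at ωB97X-D/def2-SVP and 33.1 kcal/mol at M06-2X/def2-TZVP.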